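`[CH:2]#[N+:8][CH2-:7].C/[CH:1]=[CH:4]\C1CCC1`

Let us start with what the drawing gives us. On the alkene, C1 carries a methyl group and C4 carries a cyclobutyl group, and these two groups stand cis across the double bond. On the other molecule, C7 is a methylene end with the formal negative charge. It is bonded to N8, which bears the formal positive charge, and N8 is triple-bonded to C2, which carries one hydrogen. Neither C2 nor C7 has a substituent beyond hydrogen.

Here is the step on the board: `[CH:2]#[N+:8][CH2-:7].C/[CH:1]=[CH:4]\C1CCC1>>C[C@H:1]1[CH:2]=[N:8][CH2:7][C@H:4]1C1CCC1`.

As drawn, from left to right, this step is a 1,3-dipolar cycloaddition of a nitrile ylide to an alkene.

Let us name the players as well: partner A is `[CH:2]#[N+:8][CH2-:7]`, which bears C2, C7 and N8, and partner B is `C/[CH:1]=[CH:4]\C1CCC1`, which bears C1 and C4.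

Which bonds have to change? Two bonds have to form, C2-C1 and C7-C4. C1-C4 drops to a single bond, and C2-N8 drops from a triple to a double bond. No bond breaks. The product we draw holds a five-membered ring.

Before we look at any numbers, let us hear the forecaster, who saw only these structures. The forecaster reasoned that the highest occupied orbital of partner A would be concentrated on C7, which is probably mistaken, as in a bent nitrile ylide that orbital is usually largest on the nitrile carbon, here C2. The forecaster concluded that C7-C4 should be the bond further developed at the transition state, with C2-C1 trailing it. The forecaster expected C2-C1 to be noticeably longer than C7-C4 at that point. On the barrier, the forecaster argued that a bent dipole would need only a small distortion. The forecaster reasoned that the two alkyl groups would add resistance and would raise the distortion cost of partner B. The forecaster judged that they would activate the alkene only weakly.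

Now we go to the saddle point itself. The optimised structure has lengths of 2.40 Å for C2-C1 and 2.47 Å for C7-C4 at the transition state.

The forecast of 2.50 Å for C2-C1 came out 0.10 Å too long, which counts as a hit.

For the second forming bond, the forecast of 2.25 Å for C7-C4 came out 0.22 Å too short.

To go beyond lengths we need one convention: bond orders are Wiberg bond orders in the IAO basis and charges are IAO charges, at B3LYP-D3(BJ)/def2-SVP.

How far has each bond come? The calculation finds C2-C1 with a bond order of 0.25 at the transition state and C7-C4 with a bond order of 0.25. Between the alkene carbons we read C1-C4 with a bond order of 1.64.

The two forming bonds have made 25% of their change in bond order on average, and the structure has a synchronicity of 1.00 at the transition state.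

The blind forecast that C7-C4 would be further along than C2-C1 at the transition state does not hold: at the transition state, C2-C1 and C7-C4 are about equally far along.

Where does that put us on the path? This is an early transition state, and the path has a single stage.

Which partner gives up charge? Partner A has given up 0.07 e of charge at the transition state, and partner B has taken up 0.07 e of charge at the transition state.

Now we can ask how high the pass is. The setting, unless another is named: electronic energy, ωB97M-V/def2-TZVP//B3LYP-D3(BJ)/def2-SVP, the gas phase, with a barrier measured from the separated molecules.

The climb comes out as a barrier of 9.0 kcal/mol in electronic energy above the separated molecules at ωB97M-V/def2-TZVP//B3LYP-D3(BJ)/def2-SVP in the gas phase.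

The blind forecast of 11.5 kcal/mol for the barrier in electronic energy above the separated molecules at ωB97M-V/def2-TZVP//B3LYP-D3(BJ)/def2-SVP in the gas phase came out 2.5 kcal/mol too high.

What does it cost to bend each partner into shape? The electronic distortion energy of partner B at B3LYP-D3(BJ)/def2-SVP in the gas phase, 5.6 kcal/mol, is smaller than that of partner A, 11.8 kcal/mol.

On the energy ledger, the 11.8 kcal/mol of electronic energy to distort partner A, the 5.6 kcal/mol of electronic energy to distort partner B and the electronic interaction energy of -11.1 kcal/mol between them add up to the barrier of 6.3 kcal/mol in electronic energy above the separated molecules at B3LYP-D3(BJ)/def2-SVP in the gas phase.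

Where does the step end? The calculation closes it with a -75.5 kcal/mol reaction energy in electronic energy between the separate, relaxed molecules of the two sides at ωB97M-V/def2-TZVP//B3LYP-D3(BJ)/def2-SVP in the gas phase.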